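`F[C:4]([CH:9]=[CH2:2])=[CH2:5].CSC1=CC(=O)[CH:3]=[CH:7]C1=O`

The ring in which the bonds change has six atoms, C2, C9, C4, C5, C3 and C7, and the drawing shows them: `F[C:4]([CH:9]=[CH2:2])=[CH2:5].CSC1=CC(=O)[CH:3]=[CH:7]C1=O>>CSC1=CC(=O)[C@H:3]2[CH2:5][C:4](F)=[CH:9][CH2:2][C@H:7]2C1=O`. On the left, C4 carries the fluorine and stands in a double bond to C5, while C9 stands in a double bond to C2. In the other molecule, C3 and C7 are the doubly bonded pair between the two carbonyl groups of a ring that also carries a methylthio group. Two bonds form, C2-C7 and C5-C3. C4-C5 drops to a single bond, C2-C9 drops to a single bond, C7-C3 drops to a single bond, and C9-C4 rises to a double bond.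

The step drawn here, read from left to right, is a Diels-Alder reaction. The transition state has the exo shape.

How high is the barrier of this step? And which of several correct figures belongs to that word: what kind of energy, counted from where?

The level is ωB97M-V/def2-TZVP//B3LYP-D3(BJ)/def2-SVP in the gas phase, the energies are given in electronic energy and a barrier is counted from the separated molecules, unless something else is named. On that basis the calculation gives a barrier of 17.1 kcal/mol in electronic energy above the separated molecules at ωB97M-V/def2-TZVP//B3LYP-D3(BJ)/def2-SVP in the gas phase. That is the bare figure, and the other kinds of energy come one rung at a time. The first rung is a barrier of 18.5 kcal/mol in electronic energy with zero-point energy above the separated molecules at ωB97M-V/def2-TZVP//B3LYP-D3(BJ)/def2-SVP in the gas phase. The second rung is a barrier of 17.9 kcal/mol in enthalpy above the separated molecules at ωB97M-V/def2-TZVP//B3LYP-D3(BJ)/def2-SVP in the gas phase. The third rung is a barrier of 31.8 kcal/mol in free energy (harmonic, 1 atm) above the separated molecules at ωB97M-V/def2-TZVP//B3LYP-D3(BJ)/def2-SVP in the gas phase. The fourth rung, with the low modes treated apart, is a barrier of 32.5 kcal/mol in free energy (low modes after Grimme, 1 atm) above the separated molecules at ωB97M-V/def2-TZVP//B3LYP-D3(BJ)/def2-SVP in the gas phase.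

The standard state is the fixed concentration of dissolved molecules, or the fixed pressure of a gas, to which a free energy is referred. With that reference changed, the ladder ends on a barrier of 29.9 kcal/mol in free energy (harmonic, 1 M) above the separated molecules at ωB97M-V/def2-TZVP//B3LYP-D3(BJ)/def2-SVP in the gas phase and a barrier of 30.6 kcal/mol in free energy (low modes after Grimme, 1 M) above the separated molecules at ωB97M-V/def2-TZVP//B3LYP-D3(BJ)/def2-SVP in the gas phase.

From where is the barrier counted? Up to this point the zero was the separated molecules. The two partners can also meet in a complex, and that minimum at the reactant end of the path is a starting point of its own. From there, the climb comes to a barrier of 20.5 kcal/mol in electronic energy above the complex of the two partners at ωB97M-V/def2-TZVP//B3LYP-D3(BJ)/def2-SVP in the gas phase. For free energy, the same start brings a barrier of 23.2 kcal/mol in free energy (low modes after Grimme, 1 atm) above the complex of the two partners at ωB97M-V/def2-TZVP//B3LYP-D3(BJ)/def2-SVP in the gas phase.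

The path ends with a reaction energy of -41.6 kcal/mol in electronic energy between the minima at the two ends of the path at ωB97M-V/def2-TZVP//B3LYP-D3(BJ)/def2-SVP in the gas phase. The calculation also has a reaction energy of -38.2 kcal/mol in electronic energy between the minima at the two ends of the path at B3LYP-D3(BJ)/def2-SVP in the gas phase.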